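The ring of atoms in which the bonds change belongs to the saddle point of the step `C[O:5][CH2:2][C@H:9](C)[O:8]O>>C[O:5][C@H:9](C)[CH2:2][O:8]O`, and it has four members: C2, O5, C9 and O8, in that order round the ring. Two carbon-oxygen bonds form and two carbon-oxygen bonds break: this step and the other members of its class, steps that start from one molecule, taken from two public data sets and computed anew, share this pattern of bonds. Membership goes by the changing bonds and by which of them share an atom, not by what else the molecule bears; the largest member has 9 non-hydrogen atoms.

The reactant is an open-chain molecule with a methyl ether at one end of a two-carbon unit and a hydroperoxide at the other. C2 is a methylene carbon: it bears two hydrogens, the ether oxygen O5 and its neighbour C9. O5 bears a methyl group as its second substituent. C9 is a stereocentre as drawn, with one hydrogen, one methyl group, C2 and O8 as its four substituents. O8 is the oxygen of the hydroperoxy group that stands on carbon, and its second bond runs to the oxygen that carries the hydroxyl hydrogen. The step exchanges the two oxygens between the two carbons. At C9, C9-O8 breaks and C9-O5 forms; at C2, C2-O5 breaks and C2-O8 forms. In the product the methoxy group stands on C9, which bears O5, a hydrogen, a methyl group and C2, and the hydroperoxy group stands on the methylene carbon C2 through O8.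

Measured from the minimum at the reactant end of the path, the two barriers share one level, B3LYP-D3(BJ)/def2-SVP, which also gave geometries and harmonic frequencies; the gas counts as ideal, 1 atm, 298.15 K; in this class one molecule passes through the saddle point. The Gibbs free energy of activation is the electronic barrier plus the changes in zero-point energy and thermal enthalpy, plus the entropy term, which is minus the temperature times the change in entropy. For this step the calculation gives 80.2 kcal/mol in electronic energy and 76.8 kcal/mol in free energy: its correction is -3.4 kcal/mol. The entropy term alone comes to -0.3 kcal/mol: a single molecule keeps its translation and nearly all its rotation on the way to the saddle point. Counted over 127 of the class's steps, the correction has a median of -3.5 kcal/mol; the middle four fifths reach from -4.9 kcal/mol to -2.6 kcal/mol; the step told here lies inside that range. The rule to carry over: electronic barrier less 3.5 kcal/mol gives the barrier in free energy, within 1.4 kcal/mol for at least four in five counted steps. Applied here the rule yields 76.7 kcal/mol, the calculation 76.8 kcal/mol; that leaves 0.1 kcal/mol, which is inside the margin.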